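What could the forecaster see, and what was hidden from it? It saw two drawn molecules, the list of bonds that change, and the product; it saw no energy, no length and no bond order. The drawings say this much: partner A is `[CH2:3]=[CH:2]/[CH:9]=[CH:1]/Br`, which bears C1, C2, C3 and C9, and partner B is `[CH2:8]=[CH:4]C(N)=O`, which bears C4 and C8. The whole change reads `Br/[CH:1]=[CH:9]/[CH:2]=[CH2:3].NC(=O)[CH:4]=[CH2:8]>>NC(=O)[C@H:4]1[CH2:3][CH:2]=[CH:9][C@@H:1](Br)[CH2:8]1`. C3-C4 forms and C1-C8 forms, so a six-membered carbocycle closes in the product `NC(=O)[C@H:4]1[CH2:3][CH:2]=[CH:9][C@@H:1](Br)[CH2:8]1`. The bromine stands on C1, and the amide group stands on C4. C3 and C8 are the two methylene ends.

How did the forecaster get from these drawings to a barrier? The forecaster reasoned that the amide group makes partner B the electron-accepting side, so that the climb should stay moderate. It thought that bromine would push electron density toward the distant end of partner A, and that the unsubstituted end of partner B would be the most electrophilic site. The forecaster argued that this path joins those two matched ends to other atoms, and it reasoned that such a crossed pairing should add to the barrier. The substituent on a bond-forming carbon was expected to add something as well.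

What did that mean for the two new bonds? The forecaster inferred that the crossed pairing would damp any unevenness, so that the two distances should come out close to each other. It expected the bromine to lengthen the bond at its own carbon slightly, and it expected the amide carbonyl to draw the other end of partner B closer. The forecaster concluded that the saddle point would be central, because both contacts were expected to remain long while the ring would not yet have taken its final form.

Now the calculation, one question at a time. What has to be known about the geometry is the pair of forming distances at the saddle point, where the reacting atoms make a ring of six atoms in the endo arrangement, with the amide carbonyl s-cis to the reacting double bond beside it. The optimised structure has C3-C4 at 2.34 Å at the transition state. On this distance, the forecast of 2.22 Å for C3-C4 came out 0.12 Å too short, which counts as a hit. The other contact appears as C1-C8 at 2.17 Å. The forecast of 2.26 Å for C1-C8 came out 0.09 Å too long, which counts as a hit. For scale, the finished ring shows C3-C4 at 1.56 Å at the product end of the path and C1-C8 at 1.53 Å. Is this stationary point a true saddle? It carries a single imaginary frequency of 487i cm-1.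

How high is the climb, and from where is it counted? The convention comes before any energy: barriers are counted from the separated molecules; unless something else is named they are given in electronic energy, in the gas phase, at ωB97M-V/def2-TZVP//B3LYP-D3(BJ)/def2-SVP. What does bending each partner into shape cost? In the computed decomposition, the 19.2 kcal/mol of electronic energy to distort partner A, the 8.3 kcal/mol of electronic energy to distort partner B and the electronic interaction energy of -16.2 kcal/mol between them add up to the barrier of 11.3 kcal/mol in electronic energy above the separated molecules at B3LYP-D3(BJ)/def2-SVP in the gas phase. That figure belongs to the level of the geometry, and the sceptic asks what the reference level says. There the saddle point stands at a barrier in electronic energy above the separated molecules at ωB97M-V/def2-TZVP//B3LYP-D3(BJ)/def2-SVP in the gas phase that comes to 17.6 kcal/mol. Regarding this height, the blind forecast of 19.0 kcal/mol for the barrier in electronic energy above the separated molecules at ωB97M-V/def2-TZVP//B3LYP-D3(BJ)/def2-SVP in the gas phase came out 1.4 kcal/mol too high, which counts as a hit.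

Does a surrounding medium matter to the climb? In the polar continuum, going from the gas phase to the SMD (solvation model based on density) continuum model of acetonitrile at B3LYP-D3(BJ)/def2-SVP, in electronic energy, moves the barrier, counted from the separated molecules, by 0.3 kcal/mol, which counts as about the same. And what lies on the far side of the saddle? The calculation finds a -47.0 kcal/mol reaction energy in electronic energy between the separate, relaxed molecules of the two sides at ωB97M-V/def2-TZVP//B3LYP-D3(BJ)/def2-SVP in the gas phase.

One question remains: how far have the bonds come at the saddle point? Answering it needs a definition: charges are IAO charges and bond orders are Wiberg bond orders in the IAO basis, at B3LYP-D3(BJ)/def2-SVP. Bond by bond, C3-C4 stands at 31% of its change in bond order at the transition state, and C1-C8 stands at 39% of its change in bond order. Over the pair, the two forming bonds have made 35% of their change in bond order on average. As to where the saddle point sits along the change, the blind forecast that the transition state would be central does not hold: this is an early transition state.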